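`O=c1o[cH:7][c:1](-c2ccccc2)[cH:2][cH:5]1.C[C:9]#[CH:4]>>C[C:9]1=[CH:4][C@H:5]2C(=O)O[C@@H:7]1[C:1](c1ccccc1)=[CH:2]2`

`CO[c:1]1[cH:2][cH:5]c(=O)o[cH:7]1.C[C:9]#[CH:4]>>CO[C:1]1=[CH:2][C@@H:5]2C(=O)O[C@H:7]1[C:9](C)=[CH:4]2`

The pair shown is made of two reactions of a single class: from left to right as drawn, a Diels-Alder reaction of a 2-pyrone with an alkyne each time.

The phenyl member and the methoxy member share their alkyne partner, in which C9 carries a methyl group and C4 a hydrogen, and they share the labels of the ring atoms. On the left-hand side of each reaction stand two separate molecules: that alkyne and a six-membered ring holding one ring oxygen and a carbonyl group. In that ring, C7 stands next to the ring oxygen and C5 next to the carbonyl carbon; C1 and C2 lie between them, C1 bonded to C7 and C2 to C5. On the right-hand side stands one bridged molecule, with C5 and C7 as its bridgeheads and three bridges between them: the ring ester, C2 and C1, and C4 and C9. The right-hand side has two bonds that the left-hand side lacks: C5-C4 and C7-C9. No bond is broken as drawn. C1-C7 drops to a single bond, and C5-C2 drops to a single bond as well. C2-C1 rises to a double bond. C4-C9 is a triple bond on the left and a double bond on the right. The one group that is changed stands on C1: a phenyl ring in the phenyl member, a methoxy group in the methoxy member. C1 is itself an atom whose bonds change, and its neighbour C7 is one end of the new bond C7-C9. On the right-hand side the group stands on the double bond C2-C1, next to the bridgehead C7.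

The same structures, those optimised at B3LYP-D3(BJ)/def2-SVP, are used at both levels; neither the kind of energy nor the medium changes: each number is an electronic reaction energy in the gas phase; two reaction energies within 1.0 kcal/mol of each other are too close to call; otherwise the more negative one is named as the lower; right-hand side less left-hand side, taken between the separate, relaxed molecules of the two sides: that is either member's reaction energy.

The reaction energies at B3LYP-D3(BJ)/def2-SVP are -38.3 kcal/mol (the phenyl member) and -41.5 kcal/mol (the methoxy member), so that the methoxy member lies 3.2 kcal/mol lower.

At ωB97M-V/def2-TZVP the reaction energy of the phenyl member is -40.2 kcal/mol and that of the methoxy member -44.0 kcal/mol: the methoxy member is lower in reaction energy by 3.8 kcal/mol.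

The methoxy member's reaction energy less the phenyl member's equals the energy of an exchange on paper, in which the methoxy member's reaction runs forwards and the phenyl member's backwards.

Putting ωB97M-V/def2-TZVP in place of B3LYP-D3(BJ)/def2-SVP shifts the phenyl member's reaction energy by -1.9 kcal/mol and the methoxy member's by -2.5 kcal/mol; the difference was -3.2 kcal/mol and becomes -3.8 kcal/mol: a change of 0.6 kcal/mol.

From 315 reactions of this class 533 pairs were formed and counted: this change of level shifts a reaction energy by 1.9 kcal/mol and the difference within a pair by 0.4 kcal/mol, median sizes; in eight pairs out of ten the difference changes by at most 0.9 kcal/mol; of 414 pairs with a lower member at B3LYP-D3(BJ)/def2-SVP, that member is still the lower at ωB97M-V/def2-TZVP in 391, the other one in none, and the call is too close in 23; that count includes this pair.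

For a pair of the class that was not counted, the difference at ωB97M-V/def2-TZVP can be put equal to the one at B3LYP-D3(BJ)/def2-SVP, a rule that is off by 0.9 kcal/mol or less eight times out of ten; the ranking is kept in 391 of 414 ranked pairs; one reaction energy alone shifts by 1.9 kcal/mol in the median, at least double the 0.4 kcal/mol of a difference; what is measured is the change of level, not the error of either level.

The rule, applied to this pair, misses by 0.6 kcal/mol, within the 0.9 kcal/mol allowed; the ranking is the same both times: the methoxy member lies lower at B3LYP-D3(BJ)/def2-SVP and at ωB97M-V/def2-TZVP.

How often such an estimate holds was counted on some computed cases of the class; for further cases it may hold less often.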